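`CN(C)C(=O)[C:3]1=[CH:5][C@@H:1](C)[O:2]1`

What does replacing the dimethylcarbamoyl group on C3 with a nitro group do to the barrier of this ring opening?

Let us begin with the drawings and see which groups sit on the reacting atoms. The dimethylcarbamoyl member starts from `C[C@@H:1]1[CH:5]=[C:3](C(=O)N(C)C)[O:2]1`, and the nitro member starts from `C[C@H:1]1[CH:5]=[C:3]([N+](=O)[O-])[O:2]1`. Each reactant is a four-membered ring. Going round it, one meets O2, C1, C5 and C3, with a double bond between C3 and C5. C1 carries a methyl group, and C3 carries the group that varies.

Now follow the atoms through the step. O2-C1 breaks, O2-C3 rises to a double bond, C3-C5 drops to a single bond and C5-C1 rises to a double bond. The open products are `C/C=C/C(=O)C(=O)N(C)C` and `C/C=C/C(=O)[N+](=O)[O-]`. The change therefore sits directly on a reacting atom, the carbon that ends up in the new carbonyl.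

From these structures, the forecaster reasoned that the dimethylcarbamoyl group would act as a mild acceptor. It expected the nitro group to be a stronger acceptor, and mistakenly saw it as forming a push-pull unit with the ring oxygen through C3 and C5, when in fact the nitro group and that oxygen both sit on C3, not at opposite ends of the double bond. The forecaster argued that this supposed unit would stabilise the closed form and, again mistakenly, that it would stiffen the C3-C5 double bond, which true push-pull conjugation would weaken. A nitro group on C3 should also resist the carbonyl building up between O2 and C3. The forecaster concluded that the dimethylcarbamoyl member should have the lower barrier, and it guessed a size for the gap.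

Unless something else is named, an energy here is an electronic energy at ωB97M-V/def2-TZVP on geometries from B3LYP-D3(BJ)/def2-SVP in the gas phase, and a barrier is counted from the reactant at its lowest located minimum. On the direction of the effect, the blind forecast that the dimethylcarbamoyl member would have the lower barrier does not hold: the barrier in electronic energy above the reactant at its lowest located minimum at ωB97M-V/def2-TZVP//B3LYP-D3(BJ)/def2-SVP in the gas phase for the dimethylcarbamoyl member, 25.3 kcal/mol, is higher than that for the nitro member, 22.7 kcal/mol. As to its size, the blind forecast of 4.0 kcal/mol for the gap by which the dimethylcarbamoyl member would lie below the other, both barriers taken in electronic energy above the reactant at its lowest located minimum at ωB97M-V/def2-TZVP//B3LYP-D3(BJ)/def2-SVP in the gas phase, came out 6.6 kcal/mol too large. Taken from the dimethylcarbamoyl member to the nitro member, the barrier in electronic energy above the reactant at its lowest located minimum at ωB97M-V/def2-TZVP//B3LYP-D3(BJ)/def2-SVP in the gas phase of the nitro member lies 2.6 kcal/mol below that of the dimethylcarbamoyl member.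

Now we can look at each transition state. The bond to ask about is O2-C1, the one that breaks. The charges are IAO charges and the bond orders are of Wiberg's kind, in the IAO basis, at B3LYP-D3(BJ)/def2-SVP. For this bond, the share of its change in bond order that O2-C1 has made at the transition state of the dimethylcarbamoyl member, 46%, and that at the transition state of the nitro member, 50%, are about the same. Then come the atoms at its two ends. At the carbon end, the charge on C1 at the transition state of the nitro member, 0.14 e, is more positive than that at the transition state of the dimethylcarbamoyl member, 0.11 e. At the oxygen end, the charge on O2 at the transition state of the nitro member, -0.42 e, is more positive than that at the transition state of the dimethylcarbamoyl member, -0.45 e. Along the path, the transition state is central in both members. For the end of the step, the reaction energy in electronic energy between the separate, relaxed molecules of the two sides at ωB97M-V/def2-TZVP//B3LYP-D3(BJ)/def2-SVP in the gas phase for the dimethylcarbamoyl member, -24.3 kcal/mol, is higher than that for the nitro member, -30.5 kcal/mol. Last comes a second pair of barriers: the barrier in electronic energy above the reactant at its lowest located minimum at B3LYP-D3(BJ)/def2-SVP in the gas phase for the nitro member, 19.9 kcal/mol, is lower than that for the dimethylcarbamoyl member, 22.4 kcal/mol.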